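The question is which bonds change between the reacting atoms in `COC(=O)OC[CH2:9][C:7](=O)[CH:5]=[N+:4]=[N-:3]>>COC(=O)OC[CH2:9][CH:5]=[C:7]=O.[N:4]#[N:3]`.

The step drawn here, read from left to right, is a Wolff rearrangement.

C5 is the diazo carbon of the reactant: it carries one hydrogen and is bonded to N4, which bears the formal positive charge, while N3 at the end bears the formal negative charge. Next to C5 stands C7, a ketone carbonyl carbon, and C7 also holds the methylene carbon C9. From C9 the chain runs through a second methylene carbon and an oxygen to a methyl carbonate group. The products are a ketene, whose carbon chain ends at C7, and dinitrogen, made up of N4 and N3. Two bonds break: C5-N4 and C9-C7. One bond forms: C9-C5, as C9 passes from C7 to C5. C7-C5, a single bond in the reactant, rises to a double bond in the ketene. N4-N3, drawn double in the reactant, is a triple bond in dinitrogen.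

The structures are the gas-phase ones throughout, and a solvent model is laid on them in single-point calculations; the barriers told here are electronic energies, all at B3LYP-D3(BJ)/def2-SVP; as its zero a barrier has the reactant at its lowest located minimum. From a conductor-like polarizable continuum model of acetonitrile to the SMD (solvation model based on density) continuum model of acetonitrile this step's barrier goes from 44.7 kcal/mol to 46.2 kcal/mol; the shift with the change of model is +1.5 kcal/mol. Looking at all 110 counted steps of this class, a median shift of +0.6 kcal/mol is found, and a span of +0.3 kcal/mol to +0.8 kcal/mol for eight of ten; this step is one of the counted; it lies above that span. With a further step of the class in view, its barrier in the conductor-like model of acetonitrile plus 0.6 kcal/mol stands for the one in the SMD model of acetonitrile, the margin being 0.3 kcal/mol, the farthest that the span runs from its median; the margin speaks of the shift alone and leaves open whether either model is right. For the step at hand, 44.7 kcal/mol plus 0.6 kcal/mol gives 45.3 kcal/mol; the calculation in the SMD model of acetonitrile gives 46.2 kcal/mol, so that 0.9 kcal/mol lies between the two, outside the margin; without the 0.6 kcal/mol of the rule the gap is 1.5 kcal/mol. On the same geometries the more reliable ωB97M-V/def2-TZVP puts this step's gas-phase barrier 12.1 kcal/mol lower than B3LYP-D3(BJ)/def2-SVP does.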